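Two new bonds have to be made in `C[C:6]#[N+:7][O-:3].N#CC[N:4]=[CH2:9]>>C[C:6]1=[N:7][O:3][CH2:9][N:4]1CC#N`, C6-N4 and O3-C9. The step drawn here, read from left to right, is a 1,3-dipolar cycloaddition of a nitrile oxide to an imine. In the nitrile oxide, C6 carries the methyl group and is joined to N7 by a triple bond; N7 bears the formal positive charge, O3 bears the formal negative charge, and O3 is attached to N7 alone. The imine is a neutral molecule with an unsubstituted methylene end, C9, joined by a double bond to N4. N4 carries a cyanomethyl group, in which a methylene carbon links N4 to the cyano group. That cyano group stands apart from the reacting atoms, and its carbon-nitrogen triple bond is drawn unchanged in the product. The new bonds join the two ends of the nitrile oxide to the two atoms of the imine double bond: C6 bonds to N4, and O3 bonds to C9. Alongside them, C6-N7 drops from a triple to a double bond, and N4-C9 drops to a single bond. All atoms of both reactants end up in one molecule. At the saddle point the reacting atoms C6, N7, O3, C9 and N4 form a ring of five atoms. The product holds a new ring of five atoms, drawn with one oxygen, two nitrogens and two carbons. Its formal charges are gone: C6 bears the methyl group and a double bond to N7, C9 is a methylene between O3 and N4, and N4 is a ring nitrogen with three single bonds, one of them to the cyanomethyl group. Electronic energies in the gas phase, barriers from the separated molecules; both levels on geometries from B3LYP-D3(BJ)/def2-SVP. This step's barrier reads 12.1 kcal/mol at M06-2X/def2-TZVP and 9.3 kcal/mol at ωB97M-V/def2-TZVP, a move by -2.8 kcal/mol. For that change the class's median is -2.6 kcal/mol over 50 steps computed alike; eight of ten lie between -3.4 kcal/mol and -1.6 kcal/mol; this step lies inside that span. In eight of ten or more of these steps the class's median, added to the barrier at M06-2X/def2-TZVP, gave the barrier at ωB97M-V/def2-TZVP to within 1.0 kcal/mol: on a next step of the class computed alike allow for that much. This step's own sum, 9.5 kcal/mol, misses its barrier at ωB97M-V/def2-TZVP by 0.2 kcal/mol: within the allowance; with nothing added the two barriers lie 2.8 kcal/mol apart; this step is itself among the 50 steps counted.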